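In the reaction `C[CH:2]=[CH2:1].C=C(C)/[C:9](=[N:4]/[H])[CH:7]=O>>C=C(C)[C:9]#[N:4].C[CH:2]([CH:7]=O)[CH3:1]`, the second reactant is an imine whose carbon C9 bears three things: the double bond to N4, which carries the hydrogen H4; the formyl carbon C7; and an alkenyl group with a methyl substituent. In the first reactant, C2 carries a methyl group and C1 is a methylene end. Reading across the arrow, two bonds form, C1-H4 and C2-C7, and two break, H4-N4 and C7-C9. The hydrogen passes from N4 to C1, and the formyl carbon passes from C9 to C2. C2-C1 drops to a single bond, and C9-N4 ends as the triple bond of the cyano group. One product keeps the alkenyl group on that cyano group; in the other, C2 holds the formyl group and two methyl groups.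

At the saddle point the reacting atoms form a ring of six atoms: C1, C2, C7, C9, N4 and H4. The saddle point and the minima on both sides were optimised at B3LYP-D3(BJ)/def2-SVP in the gas phase, and each other level here is a single point on those structures. How high is the saddle point at the level of the geometry, and what does each other level give for the same structures? In what comes next, energies are given in electronic energy at B3LYP-D3(BJ)/def2-SVP in the gas phase, unless something else is named, and a barrier is counted from the separated molecules. The calculation finds a barrier in electronic energy above the separated molecules at B3LYP-D3(BJ)/def2-SVP in the gas phase that comes to 49.3 kcal/mol. A first single point yields a barrier in electronic energy above the separated molecules at B3LYP/def2-SVP//B3LYP-D3(BJ)/def2-SVP in the gas phase that comes to 55.6 kcal/mol. A second single point, with another functional and another basis set, yields a barrier in electronic energy above the separated molecules at ωB97M-V/def2-TZVP//B3LYP-D3(BJ)/def2-SVP in the gas phase that comes to 59.2 kcal/mol.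

What separates the two sides of the equation? The level of the geometry assigns the step a reaction energy of -17.0 kcal/mol in electronic energy between the separate, relaxed molecules of the two sides at B3LYP-D3(BJ)/def2-SVP in the gas phase. The first single point returns a reaction energy of -17.6 kcal/mol in electronic energy between the separate, relaxed molecules of the two sides at B3LYP/def2-SVP//B3LYP-D3(BJ)/def2-SVP in the gas phase. The second single point returns a reaction energy of -20.5 kcal/mol in electronic energy between the separate, relaxed molecules of the two sides at ωB97M-V/def2-TZVP//B3LYP-D3(BJ)/def2-SVP in the gas phase.

Now the differences for the barrier, taken against the level of the geometry and in the same order. For the dispersion term, at B3LYP-D3(BJ)/def2-SVP, in electronic energy, the D3(BJ) dispersion term lowers the barrier, counted from the separated molecules, by 6.2 kcal/mol. For the remaining level, going from B3LYP-D3(BJ)/def2-SVP to ωB97M-V/def2-TZVP//B3LYP-D3(BJ)/def2-SVP, in electronic energy in the gas phase, raises the barrier, counted from the separated molecules, by 9.9 kcal/mol.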